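What sits on the reacting atoms in `Br[C:9]([CH:5]=[CH2:3])=[CH2:8].C/[N:1]=[CH:6]/c1ccoc1>>C[N:1]1[CH2:8][C:9](Br)=[CH:5][CH2:3][C@H:6]1c1ccoc1`? The diene carries bromine on C9, and C9 is bonded to the methylene end C8; C5 joins C9 to the other methylene end, C3. The imine has a methyl group on N1 and a furyl group on C6. C3-C6 forms and C8-N1 forms, and these two new bonds close a six-membered ring. C5-C9 rises to a double bond, C3-C5 drops to a single bond, C9-C8 drops to a single bond, and C6-N1 drops to a single bond. As drawn, from left to right, this step is a hetero-Diels-Alder reaction of a diene with a heterodienophile.

What can be inferred from the structures alone? The forecaster reasoned that a neutral imine would be a sluggish partner. A methyl group on N1 would give only weak activation. The furyl group on C6 should help only slightly. The forecaster thought that bromine on C9 would do little to raise the diene's filled orbital. The diene would also have to reach its s-cis form at a small cost. The forecaster concluded that these points would weigh on the barrier.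

The forecaster reasoned that two pi bonds would be traded for two new sigma bonds. It reasoned that a carbon-nitrogen pi bond would be a weak one to give up. The lost conjugation of the furyl ring and of the diene should trim that gain. The forecaster concluded that the step should be clearly exothermic.

What must be fixed before a barrier can be quoted at all? Its terms. Here the level is ωB97M-V/def2-TZVP//B3LYP-D3(BJ)/def2-SVP in the gas phase, energies are told in electronic energy and a barrier is measured from the separated molecules, save where something else is named. On those terms the calculation finds a 21.6 kcal/mol barrier at ωB97M-V/def2-TZVP//B3LYP-D3(BJ)/def2-SVP in the gas phase, in electronic energy, above the separated molecules. The blind forecast of 28.0 kcal/mol for the barrier in electronic energy above the separated molecules at ωB97M-V/def2-TZVP//B3LYP-D3(BJ)/def2-SVP in the gas phase proved 6.4 kcal/mol too high.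

From where else can the count begin? The two partners can first settle into a complex, and that minimum offers a second zero. Counted from there, the saddle point carries a 23.0 kcal/mol barrier at ωB97M-V/def2-TZVP//B3LYP-D3(BJ)/def2-SVP in the gas phase, in electronic energy, above the complex of the two partners. How far apart do the two zeros lie at the level of the geometry? Counted from the complex of the two partners the barrier in electronic energy at B3LYP-D3(BJ)/def2-SVP in the gas phase is 2.6 kcal/mol higher than counted from the separated molecules. The depth of the complex is no sharp number here: in a double-zeta basis close partners borrow each other's basis functions, and that lowers both the complex and the transition state by a few kcal/mol against the separated molecules.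

Does the method move the answer? Hold the structures still and vary only the energy evaluation. With the saddle point and the minima on both sides kept as optimised at B3LYP-D3(BJ)/def2-SVP, the barrier in electronic energy above the separated molecules in the gas phase comes to 14.2 kcal/mol at B3LYP-D3(BJ)/def2-SVP, 14.5 kcal/mol at B3LYP-D3(BJ)/6-31G(d), 17.2 kcal/mol at M06-2X/6-31G(d), 21.2 kcal/mol at ωB97X-D/def2-TZVP and 21.6 kcal/mol at ωB97M-V/def2-TZVP. How does each compare with the geometry's own level? For the first comparison, going from B3LYP-D3(BJ)/def2-SVP to B3LYP-D3(BJ)/6-31G(d)//B3LYP-D3(BJ)/def2-SVP, in electronic energy in the gas phase, moves the barrier, counted from the separated molecules, by 0.3 kcal/mol: the two values count as about the same. In the second, going from B3LYP-D3(BJ)/def2-SVP to M06-2X/6-31G(d)//B3LYP-D3(BJ)/def2-SVP, in electronic energy in the gas phase, raises the barrier, counted from the separated molecules, by 3.0 kcal/mol. In the third, going from B3LYP-D3(BJ)/def2-SVP to ωB97X-D/def2-TZVP//B3LYP-D3(BJ)/def2-SVP, in electronic energy in the gas phase, raises the barrier, counted from the separated molecules, by 7.0 kcal/mol.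

Does a surrounding medium move the number? Four continuum treatments address that. Going from the gas phase to a conductor-like polarizable continuum model of acetonitrile at B3LYP-D3(BJ)/def2-SVP, in electronic energy, raises the barrier, counted from the separated molecules, by 1.5 kcal/mol. Going from the gas phase to the SMD (solvation model based on density) continuum model of acetonitrile at B3LYP-D3(BJ)/def2-SVP, in electronic energy, moves the barrier, counted from the separated molecules, by 0.7 kcal/mol: the two values count as about the same. The second solvent faces the same test. Going from the gas phase to a conductor-like polarizable continuum model of toluene at B3LYP-D3(BJ)/def2-SVP, in electronic energy, moves the barrier, counted from the separated molecules, by 0.8 kcal/mol: the two values count as about the same. Going from the gas phase to the SMD (solvation model based on density) continuum model of toluene at B3LYP-D3(BJ)/def2-SVP, in electronic energy, moves the barrier, counted from the separated molecules, by 0.3 kcal/mol: the two values count as about the same.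

Where does the step lead? The calculation reports a -33.0 kcal/mol reaction energy at ωB97M-V/def2-TZVP//B3LYP-D3(BJ)/def2-SVP in the gas phase, in electronic energy, between the separate, relaxed molecules of the two sides. As for the energy of the whole step, the blind forecast of -30.0 kcal/mol for the reaction energy in electronic energy between the separate, relaxed molecules of the two sides at ωB97M-V/def2-TZVP//B3LYP-D3(BJ)/def2-SVP in the gas phase proved 3.0 kcal/mol too high. The path yields a -29.9 kcal/mol reaction energy at ωB97M-V/def2-TZVP//B3LYP-D3(BJ)/def2-SVP in the gas phase, in electronic energy, between the minima at the two ends of the path. The geometry's own level records a -28.0 kcal/mol reaction energy at B3LYP-D3(BJ)/def2-SVP in the gas phase, in electronic energy, between the minima at the two ends of the path.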